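Which bonds does this step make, which does it lose, and what sits at its reacting atoms? In `C[N+:6](=[CH2:5])[N-:8]C(=O)C(F)(F)F` a methyl group sits on N6 and a trifluoroacetyl group on N8, and C5 is a methylene end double-bonded to N6; in `CS(=O)(=O)/[CH:9]=[CH:1]/C` a methylsulfonyl group sits on C9 and a methyl group on C1, and each of these two alkene carbons also bears one hydrogen. The right-hand side is the single molecule `CS(=O)(=O)[C@@H:9]1[N:8](C(=O)C(F)(F)F)[N:6](C)[CH2:5][C@H:1]1C`. As drawn, from left to right, this step is a 1,3-dipolar cycloaddition of an azomethine imine to an alkene.

The azomethine imine carries a formal positive charge on N6 and a formal negative charge on N8, and it is neutral overall. The alkene is drawn with its methylsulfonyl and methyl groups trans across C1-C9. Two bonds form: C5-C1 joins the methylene end of one molecule to the methyl-bearing carbon of the other, and N8-C9 joins the acylated nitrogen to the sulfonyl-bearing carbon. No bond is gone outright: C5-N6 drops to a single bond, and C1-C9 drops to a single bond. The product contains a five-membered ring of three carbons and two nitrogens. Its atoms run C9, N8, N6, C5, C1 and back to C9. Neither N6 nor N8 bears a formal charge on the product side. C9 and C1 are stereocentres there, each drawn with a defined configuration.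

The geometries come from B3LYP-D3(BJ)/def2-SVP and stay the same at both levels; by reaction energy is meant the difference between the separate, relaxed molecules of the two sides; electronic energies in the gas phase are used throughout. At B3LYP/def2-SVP this step's reaction energy is -32.2 kcal/mol; at B3LYP-D3(BJ)/def2-SVP it is -45.0 kcal/mol, a shift of -12.8 kcal/mol. For this class (238 counted steps), the shift has a median of -8.8 kcal/mol, eight of ten from -10.7 kcal/mol to -7.3 kcal/mol; among those counted, this step lies under that span. For a further step of this class, take 8.8 kcal/mol off its reaction energy at B3LYP/def2-SVP to estimate the one at B3LYP-D3(BJ)/def2-SVP, give or take 1.9 kcal/mol, as far as that span reaches from the median; what the margin covers is the shift's spread among the counted steps, not the error of either level. This step by the rule: -32.2 kcal/mol less 8.8 kcal/mol comes to -41.0 kcal/mol; the calculation at B3LYP-D3(BJ)/def2-SVP has -45.0 kcal/mol, 4.0 kcal/mol away, outside the margin. With the geometries unchanged, a better level, ωB97M-V/def2-TZVP, gives this step a reaction energy of -40.1 kcal/mol.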